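The question is how large the gap is between the barriers that two kinds of calculation give for the step `CN1C[CH:5]=[C:9](N)[N:6]=[C:2]1C>>CN1C[CH:5]2[C:2]1(C)[N:6]=[C:9]2N`, where that gap stands among steps of its kind, and what to allow for on a next one. Sorted by what happens to the bonds, this step stands with steps that start from one molecule, from a public data set, recomputed alike, in which likewise a carbon-carbon bond forms, a carbon-nitrogen single bond becomes a double bond, a carbon-carbon double bond becomes a single bond and a carbon-nitrogen double bond becomes a single bond. For the class it counts which bonds change and which of them share an atom, nothing else in the molecule; no member has more than 10 non-hydrogen atoms.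

C2 carries a methyl group and is bonded to a ring nitrogen that bears a second methyl group. C9 carries an amino group. C5 carries one hydrogen and is bonded to a methylene group, which is bonded in turn to that same methylated nitrogen. The reactant is a single six-membered ring with two nitrogen atoms and two double bonds. C5 and C9 share the carbon-carbon double bond, C2 and N6 share the carbon-nitrogen double bond, and a C9-N6 single bond joins the two. In this step C2-C5 forms across the ring, between two carbons that are unbonded in the reactant. C9-C5 drops to a single bond, C2-N6 drops to a single bond, and C9-N6 rises to a double bond. The product is a bicyclic molecule of two four-membered rings that share one bond, the new one. C2 now bears four non-hydrogen atoms, and C5 bears three and its hydrogen.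

Counted from the minimum at the reactant end of the path: electronic energies, gas phase, geometries from B3LYP-D3(BJ)/def2-SVP throughout. Between M06-2X/def2-TZVP and ωB97M-V/def2-TZVP this step's barrier moves by -3.1 kcal/mol: from 58.7 kcal/mol to 55.6 kcal/mol. The class's own record, 289 steps computed alike: a median move of -2.1 kcal/mol, eight of ten from -2.8 kcal/mol to -1.5 kcal/mol: this step lies under the lower end of that span. Take the barrier at M06-2X/def2-TZVP of a next step computed alike and add the median of its class; the barrier at ωB97M-V/def2-TZVP should lie within 0.7 kcal/mol of that: in the class itself that held for eight of ten or more of the steps. If nothing is added, this step's barrier at M06-2X/def2-TZVP is 3.1 kcal/mol off the one at ωB97M-V/def2-TZVP; once the median is added the distance is 1.0 kcal/mol (the sum: 56.6 kcal/mol): outside the allowance. This step is itself among the 289 steps counted.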